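Notes for later, one step. As drawn: `C[N:7]=[C:4]=NC(F)(F)F.C[C:1](=[O:5])[OH:9]>>C[NH:7]/[C:4](=N/C(F)(F)F)[O:5][C:1](C)=[O:9]`. Groups next. C4 is the central carbon of the carbodiimide, with a double bond to N7 on one side and a double bond to the other nitrogen on the opposite side. N7 carries a methyl group, and the other nitrogen carries the trifluoromethyl group. The drawing has N7 as the nitrogen that takes up H9. In the acid, C1 carries a methyl group, the carbonyl oxygen O5 and the hydroxyl oxygen O9, and H9 is bonded to O9.

The step drawn here, read from left to right, is an addition of a carboxylic acid to a carbodiimide over a ring of six, giving the O-acylisourea.

Reading the two sides against each other: N7-H9 forms, C4-O5 forms and O9-H9 breaks, so two bonds form and one breaks. Note which oxygen goes where: O5, the carbonyl oxygen of the acid, ends up bonded to C4, and O9, the hydroxyl oxygen, ends up double-bonded to C1. On the drawing, O5-C1 drops to a single bond, C1-O9 rises to a double bond, and N7-C4 drops to a single bond too. C4 keeps its double bond to the nitrogen with the trifluoromethyl group.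

Now the conventions for any numbers. Barriers are counted from the complex of the two partners; unless something else is named they are given in electronic energy, in the gas phase, at B3LYP-D3(BJ)/def2-SVP. The charges are IAO charges and the bond orders are of Wiberg's kind, in the IAO basis.

The three bonds to watch along the path are N7-H9, C4-O5 and O9-H9. In the calculation, at 2% of the stretch of the path in which the bonds change the electronic energy at B3LYP-D3(BJ)/def2-SVP in the gas phase is 5.5 kcal/mol above the complex of the two partners, with N7-H9 at 1.76 Å (bond order 0.12), C4-O5 at 2.36 Å (0.06), O9-H9 at 1.00 Å (0.72).

Where does the transition state lie? The transition state comes at 53% of the stretch of the path in which the bonds change. How high is it? The climb comes out as a 12.9 kcal/mol barrier in electronic energy above the complex of the two partners at B3LYP-D3(BJ)/def2-SVP in the gas phase. Beside it stands a 15.2 kcal/mol barrier in electronic energy above the complex of the two partners at ωB97M-V/def2-TZVP//B3LYP-D3(BJ)/def2-SVP in the gas phase.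

How far have the three bonds got there? The three forming and breaking bonds have made 35% of their change in bond order at the transition state, on average: by that measure (under 40% early, over 60% late) it is early; where it lies on the way, in per cent of the stretch, is another measure. The path has a single stage.

Do N7-H9, C4-O5 and O9-H9 change together or one after the other? Along the path N7-H9 and O9-H9 change together, and along the path C4-O5 and O9-H9 change together.

Now C4-O5 and O9-H9 once more, with N7-H9 beside them. On the computed path, at 50% of the stretch of the path in which the bonds change the electronic energy at B3LYP-D3(BJ)/def2-SVP in the gas phase is 12.8 kcal/mol above the complex of the two partners, with N7-H9 at 1.46 Å (bond order 0.29), C4-O5 at 1.88 Å (0.36), O9-H9 at 1.07 Å (0.57).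

The point at 50% of that stretch is not the path's end: its energy stands 28.8 kcal/mol above the minimum at the product end of the path. The calculation gives a reaction energy in electronic energy between the minima at the two ends of the path at B3LYP-D3(BJ)/def2-SVP in the gas phase that comes to -16.0 kcal/mol.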